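Bonds to make and break, read off `COC(=O)CC[C:5](=[O:9])[CH2:2][SiH3:4]>>COC(=O)CC[C:5]([O:9][SiH3:4])=[CH2:2]`: Si4-O9 forms and Si4-C2 breaks. The step drawn here, read from left to right, is a 1,3-shift of a silyl group from carbon to oxygen. Left side: a ketone, with C5 as the carbonyl carbon and O9 as its oxygen. O9 has C5 as its only neighbour. C5 has three neighbours: O9, C2, and a chain of two methylene groups that ends in a methyl ester. C2 is a methylene carbon, so it carries two hydrogens besides C5 and Si4. Si4 is the silicon of the silyl group and carries three hydrogens. Counting along the connections, Si4 and O9 are three bonds apart on this side, through C2 and C5. Right side: a silyl enol ether that also carries the methyl ester. Si4 passes from C2 to O9, which puts O9 between C5 and Si4. C2-C5 rises to a double bond and C5-O9 drops to a single bond. C2 is a terminal methylene, with two hydrogens and C5 as its only other neighbour. C5 is the inner alkene carbon, bearing O9 and the chain. By reaction energy is meant the difference between the reactant and the product, each at its lowest located minimum; all energies are electronic energies in the gas phase; one set of geometries, optimised at B3LYP-D3(BJ)/def2-SVP, serves both levels. The reaction energy of this step is -3.9 kcal/mol at B3LYP-D3(BJ)/def2-SVP, -7.2 kcal/mol at B3LYP-D3(BJ)/def2-TZVP: the reaction energy shifts by -3.3 kcal/mol. Among the 203 steps counted for this class, the median shift is -2.5 kcal/mol, with eight of ten between -3.3 kcal/mol and -1.8 kcal/mol; this step is among those counted and lies at the lower end of that span. For a further step in this class, take 2.5 kcal/mol off its reaction energy at B3LYP-D3(BJ)/def2-SVP to estimate the one at B3LYP-D3(BJ)/def2-TZVP, with a margin of 0.8 kcal/mol (how far the span above reaches from its median); the margin tells how well the one level can stand in for the other in this class, not how accurate either is. This step by the rule: -3.9 kcal/mol less 2.5 kcal/mol comes to -6.4 kcal/mol; the value computed at B3LYP-D3(BJ)/def2-TZVP is -7.2 kcal/mol, a gap of 0.8 kcal/mol, inside the margin.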